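Bonds to make and break in `C[BH-:8](C)[N+:5](c1ccoc1)=[CH2:6]>>C[B:8](C)[N:5](c1ccoc1)[CH3:6]`: H8-C6 is new on the product side, and B8-H8 is gone there.

As drawn, from left to right, this step is a hydride shift from boron to carbon in the Lewis adduct of a borane and an imine. The step starts from the Lewis adduct of the borane and the imine, and the B-N bond stays; the saddle point and the path are computed here for that adduct alone, in the gas phase.

Left side first. The reactant is a single molecule with two formal charges: plus on N5, minus on B8. B8 has four neighbours: two methyl groups, N5 and H8, the one hydrogen it carries. N5 holds the methylene carbon C6 by a double bond and a furan ring by a single bond. That ring has five atoms, four carbons and one oxygen, and it is attached through a ring carbon that does not touch the oxygen. C6 has two hydrogens on the left, and neither of them is the former H8.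

Now the right side. H8 passes from B8 to C6. C6 carries three hydrogens here and is a methyl group on N5. C6-N5 drops to a single bond. The product is neutral as drawn, with the plus on N5 and the minus on B8 both gone. B8 has three neighbours, two methyl carbons and N5, and no hydrogen. N5 also has three neighbours, B8, C6 and the ring carbon, each by a single bond.

The energies are electronic, in the gas phase; only the level of the energy changes: the geometries are those of B3LYP-D3(BJ)/def2-SVP; a reaction energy is the difference between the reactant and the product, each at its lowest located minimum. For this step the calculation gives a reaction energy of -36.5 kcal/mol at B3LYP-D3(BJ)/def2-SVP and of -35.5 kcal/mol at B3LYP-D3(BJ)/def2-TZVP: the reaction energy shifts by +1.0 kcal/mol. Within the class, over 90 counted steps, the median shift is +1.3 kcal/mol and eight of ten fall between +0.9 kcal/mol and +1.6 kcal/mol; this step, one of those counted, lies inside that span. On a further step of the class, add 1.3 kcal/mol to its reaction energy at B3LYP-D3(BJ)/def2-SVP to estimate the one at B3LYP-D3(BJ)/def2-TZVP, usually to within 0.4 kcal/mol (how far the span above reaches from its median); the margin tells how well the one level can stand in for the other in this class, not how accurate either is. Applied to this step, the rule turns -36.5 kcal/mol into -35.2 kcal/mol (plus 1.3 kcal/mol), against -35.5 kcal/mol at B3LYP-D3(BJ)/def2-TZVP; 0.3 kcal/mol apart, inside the margin.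

How often such an estimate holds was counted on some computed cases of the class; for further cases it may hold less often.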